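Bonds to make in `[CH2:5]=[NH+:2][CH2-:9].C/[CH:3]=[CH:8]\OC(F)(F)F>>C[C@H:3]1[CH2:5][NH:2][CH2:9][C@H:8]1OC(F)(F)F`: C5-C3 and C9-C8. Bonds to break: none as drawn. C5-N2 is drawn double on the left and drops to a single bond. C3-C8 is drawn double on the left and drops to a single bond.

As drawn, from left to right, this step is a 1,3-dipolar cycloaddition of an azomethine ylide to an alkene.

Now the partners, atom by atom. In `[CH2:5]=[NH+:2][CH2-:9]` the chain runs C5, N2, C9. C5 is a methylene end, double-bonded to N2; N2 carries one hydrogen and the positive charge; C9 is the other methylene end and carries the negative charge. In `C/[CH:3]=[CH:8]\OC(F)(F)F` C3 and C8 share the double bond, C3 carries the methyl group, and C8 carries the oxygen of the trifluoromethoxy group.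

In the product `C[C@H:3]1[CH2:5][NH:2][CH2:9][C@H:8]1OC(F)(F)F` C5 is joined to C3 and C9 is joined to C8, with N2 between C5 and C9. The ring is five-membered: four carbons and one nitrogen. The methyl group stays on C3 and the trifluoromethoxy group stays on C8. The path taken here is the exo one, with methyl as the reference group.

Conventions for these notes. Energies are given in electronic energy at B3LYP-D3(BJ)/def2-SVP in the gas phase and a barrier is counted from the complex of the two partners, unless something else is named. Also, by bond order is meant the Wiberg bond order in the IAO basis, by charge the IAO charge.

The atoms to watch along the path are C5 and C3 on one side, C9 and C8 on the other. 1% of the way along the stretch of the path in which the bonds change, the electronic energy at B3LYP-D3(BJ)/def2-SVP in the gas phase lies 1.9 kcal/mol above the complex of the two partners; C5-C3 measures 2.83 Å (bond order 0.08), C9-C8 measures 2.82 Å (0.08).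

Where on this stretch does the transition state lie? The transition state lies at 34% of the stretch of the path in which the bonds change.

How far have the forming bonds come by then? At the transition state the two forming bonds stand, on average, at 23% of their change in bond order; under 40% counts as early and over 60% as late, so it is early; the per cent of the stretch measures something else, the place on the way.

Which of C5-C3 and C9-C8 has come further at that point? C5-C3 and C9-C8 are about equally far along at the transition state.

How high is the saddle point? In the calculation it comes with a barrier of 3.9 kcal/mol above the complex of the two partners, in electronic energy at B3LYP-D3(BJ)/def2-SVP in the gas phase. Beside it stands a barrier of 4.9 kcal/mol above the complex of the two partners, in electronic energy at ωB97M-V/def2-TZVP//B3LYP-D3(BJ)/def2-SVP in the gas phase.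

And over the whole stretch, do the two new bonds change together or one after the other? Along the path C5-C3 and C9-C8 change together.

At which place does each of them reach the midpoint of its change? C5-C3 is half changed at 53% of the stretch of the path in which the bonds change, and C9-C8 is half changed at 54% of that stretch.

Now the same atoms again, C5 and C3, C9 and C8. 50% of the way along the stretch of the path in which the bonds change, the electronic energy at B3LYP-D3(BJ)/def2-SVP in the gas phase lies 1.2 kcal/mol above the complex of the two partners; C5-C3 measures 2.26 Å (bond order 0.46), C9-C8 measures 2.30 Å (0.43).

The point at 50% of that stretch is not the path's end: its energy stands 62.7 kcal/mol above the minimum at the product end of the path. The whole step comes with a -61.5 kcal/mol reaction energy between the minima at the two ends of the path, in electronic energy at B3LYP-D3(BJ)/def2-SVP in the gas phase. For steps of this kind the more reliable ωB97M-V/def2-TZVP puts the reaction energy about 9 kcal/mol lower than B3LYP-D3(BJ)/def2-SVP does, which would make it about -70 kcal/mol for this step.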